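`C[Si](C)(C)C[C@@:6]1(C)[CH2:7][CH:5]=[N:3]1>>C[Si](C)(C)C/[C:6](C)=[N:3]/[CH:5]=[CH2:7]`

`C[C@@:6]1(c2ccncc2)[CH2:7][CH:5]=[N:3]1>>C/[C:6](c1ccncc1)=[N:3]\[CH:5]=[CH2:7]`

The two reactions drawn here belong to one class: read from left to right, each is a four-electron ring opening of a 1-azetine.

Common to both reactions is the core of the reactant, a four-membered ring of three carbons and one nitrogen that carries one carbon-nitrogen double bond. In each molecule N3 holds the double bond to C5, which bears one hydrogen; C5 is joined to the methylene carbon C7, C7 to C6, which bears no hydrogen, and C6 back to N3. One bond breaks in each reaction, C7-C6, and the ring opens there. C7-C5 rises to a double bond, N3-C6 rises to a double bond, and C5-N3 drops to a single bond. C6 carries a methyl group in both members. The one group that is changed is the second substituent on C6. In the (trimethylsilyl)methyl member it is a methylene carbon attached to a silicon atom with three methyl groups; in the 4-pyridyl member it is a pyridine ring, bound through the ring carbon opposite its nitrogen. The changed group thus stands directly on an atom that loses a bond. The products are open-chain vinyl imines: C5 and C7 make up the vinyl group on N3, and C6 is the imine carbon, still carrying its methyl group and the changed group.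

All barriers here are electronic energies in the gas phase; the geometries come from B3LYP-D3(BJ)/def2-SVP for both levels; the two barriers have the same kind of zero: the reactant at its lowest located minimum; a gap is called only where it is larger than 1.0 kcal/mol. The (trimethylsilyl)methyl member's barrier stands at 30.1 kcal/mol and the 4-pyridyl member's at 31.6 kcal/mol at B3LYP-D3(BJ)/def2-SVP, a gap of 1.5 kcal/mol with the (trimethylsilyl)methyl member as the lower. The barriers at B3LYP-D3(BJ)/def2-TZVP are 28.6 kcal/mol for the (trimethylsilyl)methyl member and 30.3 kcal/mol for the 4-pyridyl member; the (trimethylsilyl)methyl member's is the lower by 1.7 kcal/mol. Going from B3LYP-D3(BJ)/def2-SVP to B3LYP-D3(BJ)/def2-TZVP, the barrier of the (trimethylsilyl)methyl member moves by -1.5 kcal/mol, that of the 4-pyridyl member by -1.3 kcal/mol; taken as the 4-pyridyl member's barrier less the (trimethylsilyl)methyl member's, the gap is +1.5 kcal/mol at B3LYP-D3(BJ)/def2-SVP and +1.7 kcal/mol at B3LYP-D3(BJ)/def2-TZVP, a move of 0.2 kcal/mol. Across 399 counted pairs of 336 reactions in this class, a single barrier moves by a median of 1.3 kcal/mol, the gap of a pair by a median of 0.3 kcal/mol, signs left aside; eight of ten gaps stay within 1.0 kcal/mol; of the 266 pairs whose gap is called at B3LYP-D3(BJ)/def2-SVP, the order at B3LYP-D3(BJ)/def2-TZVP is the same in 243, the reverse in none and too close to call in 23; this pair is among those counted. For a further pair of this class, carry the gap over from B3LYP-D3(BJ)/def2-SVP to B3LYP-D3(BJ)/def2-TZVP unchanged and allow 1.0 kcal/mol, which covers eight cases of ten; the barriers themselves move at least twice as far: 1.3 kcal/mol in the median against 0.3 kcal/mol; none of these numbers says how accurate either level is. This pair's own move of the gap, 0.2 kcal/mol, lies within the 1.0 kcal/mol that covers eight cases of ten; the (trimethylsilyl)methyl member has the lower barrier at B3LYP-D3(BJ)/def2-SVP and at B3LYP-D3(BJ)/def2-TZVP alike: the order holds.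

How often such an estimate holds was counted on some computed cases of the class; for further cases it may hold less often.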